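`CC(C)/[CH:9]=[S+:2]/[O-:5].C[C:8]#[C:4]Br>>CC(C)[C@@H:9]1[S:2][O:5][C:8](C)=[C:4]1Br`

`COC/[CH:9]=[S+:2]/[O-:5].C[C:8]#[C:4]Br>>COC[C@H:9]1[S:2][O:5][C:8](C)=[C:4]1Br`

The pair shown is made of two reactions of a single class: each time, from left to right as drawn, a 1,3-dipolar cycloaddition of a sulfine (a thiocarbonyl oxide) to an alkyne.

The left-hand side of both reactions holds the same alkyne, whose triple bond C4-C8 carries a bromine on C4 and a methyl group on C8. Beside it stands a sulfine, a chain of the three atoms C9, S2 and O5, in which C9 is double-bonded to S2, S2 bears a positive formal charge and O5 a negative one. The right-hand side of each reaction is a single neutral molecule with a ring of five atoms, running C9, S2, O5, C8, C4 and closing on C9. Two bonds form, C9-C4 and O5-C8, in both reactions alike. C9-S2 drops to a single bond, C4-C8 is drawn as a double bond on the right-hand side, and both formal charges are gone. No pair of atoms bonded on the left-hand side is parted on the right-hand side. The one group that is changed stands on C9: an isopropyl group in the isopropyl member, a methoxymethyl group in the methoxymethyl member, where one methylene carbon separates the group's oxygen from C9. On both sides of each reaction this group sits directly on C9, an atom whose bonds change.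

Neither the level nor the medium changes: each number is a reaction energy at B3LYP-D3(BJ)/def2-SVP in the gas phase; a difference of 1.0 kcal/mol or less is too close to call; above that, the lower reaction energy is the more negative or less positive one; the four numbers rest on the structures optimised at B3LYP-D3(BJ)/def2-SVP, on which the harmonic frequencies are computed at the same level; a reaction energy is, for both members, the difference between the separate, relaxed molecules of the two sides, left-hand side subtracted from right-hand side; free energy is meant at 298.15 K, with each molecule as an ideal gas at 1 atm; where two molecules become one, the free motion of two is traded for vibration in one, and the entropy so lost puts the reaction energy in free energy above the electronic one. In electronic energy the reaction energy of the isopropyl member is -71.9 kcal/mol and that of the methoxymethyl member -72.5 kcal/mol: a difference of 0.6 kcal/mol, too close to call. The isopropyl member has a reaction energy of -55.1 kcal/mol in free energy, the methoxymethyl member one of -56.2 kcal/mol; the methoxymethyl member's reaction energy is the lower of the two, by 1.1 kcal/mol. On paper, the methoxymethyl member's reaction forwards and the isopropyl member's backwards add up to an exchange, whose energy is the methoxymethyl member's reaction energy less the isopropyl member's. On going from electronic energy to free energy the reaction energy of the isopropyl member shifts by +16.8 kcal/mol, the one of the methoxymethyl member by +16.3 kcal/mol; the difference between the two changes by 0.5 kcal/mol, from -0.6 kcal/mol to -1.1 kcal/mol. The count for this class covers 566 pairs built from 461 reactions: signs aside, the median is 17.2 kcal/mol for a reaction energy's shift and 0.6 kcal/mol for a difference's change, and 1.0 kcal/mol bounds the change in eight pairs out of ten; for the 435 pairs that can be ranked in electronic energy, the ranking in free energy is the same in 403, reversed in none and too close to call in 32; this pair is one of the pairs counted for the class. For one more pair from the class, the difference in free energy can be put equal to the one in electronic energy, a rule that is off by 1.0 kcal/mol or less eight times out of ten; of the 435 ranked pairs the ranking survives in 403; for a single reaction energy the median shift is 17.2 kcal/mol: at least twice a difference's 0.6 kcal/mol; the accuracy of the harmonic treatment is not what these counts test. This pair: a change of 0.5 kcal/mol in the difference, within the 1.0 kcal/mol that covers eight pairs in ten; and a ranking is possible in free energy (the methoxymethyl member lower) but not in electronic energy.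

How often such an estimate holds was counted on some computed cases of the class; for further cases it may hold less often.

A basis as small as def2-SVP describes oxidised sulfur poorly. With the geometries unchanged, a better level, ωB97M-V/def2-TZVP, gives electronic reaction energies of -59.8 kcal/mol for the isopropyl member and -60.5 kcal/mol for the methoxymethyl member.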